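Start with the groups at the reacting atoms in `C1CC1[N+:7](=[CH2:3])[O-:4].C[N:6]=[CH2:9]>>C[N:6]1[O:4][N:7](C2CC2)[CH2:3][CH2:9]1`: a cyclopropyl group sits on N7 and a methyl group on N6. As drawn, from left to right, this step is a 1,3-dipolar cycloaddition of a nitrone to an imine. This way round is one of two ways in which these two partners could add; calculation alone does not settle which way such partners take in an experiment. What else is drawn at those atoms? N7 carries the formal positive charge and O4 the formal negative one, while C3 and C9 are methylene ends, doubly bonded to N7 and N6. Which bonds change? C3-C9 forms between the two methylene carbons, and O4-N6 forms between the nitrone oxygen and the imine nitrogen. C3-N7 drops to a single bond, and C9-N6 drops to a single bond. The product is uncharged, with a new five-membered ring: N7 now bears O4, C3 and its cyclopropyl group, and N6 bears O4, C9 and its methyl group. Geometries from B3LYP-D3(BJ)/def2-SVP; on them electronic energies in the gas phase, barriers from the separated molecules. 12.5 kcal/mol at B3LYP-D3(BJ)/def2-SVP, 19.5 kcal/mol at ωB97M-V/def2-TZVP: this step's barrier moves by +7.0 kcal/mol between the two. In its class the 65 steps computed alike have a median move of +3.3 kcal/mol; eight of ten moves range from +2.1 kcal/mol to +4.5 kcal/mol: this step lies over the upper end of that span. What carries over to a next step computed alike is the barrier at B3LYP-D3(BJ)/def2-SVP plus the class's median, with an allowance of 1.2 kcal/mol, as an estimate of the barrier at ωB97M-V/def2-TZVP: among the steps counted the allowance covered eight of ten or more. With nothing added this step's barriers at B3LYP-D3(BJ)/def2-SVP and at ωB97M-V/def2-TZVP lie 7.0 kcal/mol apart; the sum with the median, 15.8 kcal/mol, is 3.7 kcal/mol off, outside the allowance. This step is not among the 65 steps counted.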